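Two bonds have to be made in `C1C[C:5](=[CH2:1])[C:9]1=[CH2:4].CC(=O)[C:2]#[C:3]C(F)(F)F>>CC(=O)[C:2]1=[C:3](C(F)(F)F)[CH2:1][C:5]2=[C:9](CC2)[CH2:4]1`: C4-C2 and C1-C3. Nothing has to be broken outright, yet the multiple bonds have to be rearranged. C5-C1 and C4-C9 each drop to a single bond, C9-C5 rises to a double bond, and C2-C3 passes from a triple bond to a double bond. C5 and C9 belong to a four-membered ring that stays in the product, and C1 and C4 are its two methylene ends. The alkyne carbons carry an acetyl group on C2 and a trifluoromethyl group on C3. The new six-membered ring runs through C1, C5, C9, C4, C2 and C3. The step drawn here, read from left to right, is a Diels-Alder reaction with an alkyne as the dienophile. Turning an acyl group about its bond to the alkyne carbon can give more than one saddle point, and only one of them is given here, so its barrier is not shown to be the lowest; in a check of twelve reactions of ester and ketone alkynes (b3lyp-d3bj with def2-svp, three starts each, one group turned) two or three were found, the next about as high as the lowest on ten.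

At the saddle point the reacting atoms form a ring of six atoms. This saddle point and the minima on both sides were optimised at B3LYP-D3(BJ)/def2-SVP, and every other level here is a single point on those structures. How high does the saddle point stand at each level? What reaction energy does each level assign? And how far does each barrier lie from the one at the level of the optimisation?

For the starting numbers, here the level is B3LYP-D3(BJ)/def2-SVP in the gas phase, energies are told in electronic energy and a barrier is measured from the separated molecules, save where something else is named. The optimisation level itself yields a barrier that comes to 5.5 kcal/mol above the separated molecules, in electronic energy at B3LYP-D3(BJ)/def2-SVP in the gas phase. A single point with a second basis set returns a barrier that comes to 8.7 kcal/mol above the separated molecules, in electronic energy at B3LYP-D3(BJ)/def2-TZVP//B3LYP-D3(BJ)/def2-SVP in the gas phase. A second functional enters with a barrier that comes to 9.1 kcal/mol above the separated molecules, in electronic energy at M06-2X/6-31G(d)//B3LYP-D3(BJ)/def2-SVP in the gas phase. Its other basis set brings a barrier that comes to 9.4 kcal/mol above the separated molecules, in electronic energy at M06-2X/6-311+G(d,p)//B3LYP-D3(BJ)/def2-SVP in the gas phase. The third functional yields a barrier that comes to 12.4 kcal/mol above the separated molecules, in electronic energy at ωB97M-V/def2-TZVP//B3LYP-D3(BJ)/def2-SVP in the gas phase.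

Now the two ends of the step, taken as separate molecules. The optimisation level assigns a -68.7 kcal/mol reaction energy between the separate, relaxed molecules of the two sides, in electronic energy at B3LYP-D3(BJ)/def2-SVP in the gas phase. The single point with the second basis set returns a -59.7 kcal/mol reaction energy between the separate, relaxed molecules of the two sides, in electronic energy at B3LYP-D3(BJ)/def2-TZVP//B3LYP-D3(BJ)/def2-SVP in the gas phase. The second functional comes with a -73.7 kcal/mol reaction energy between the separate, relaxed molecules of the two sides, in electronic energy at M06-2X/6-31G(d)//B3LYP-D3(BJ)/def2-SVP in the gas phase and then a -69.0 kcal/mol reaction energy between the separate, relaxed molecules of the two sides, in electronic energy at M06-2X/6-311+G(d,p)//B3LYP-D3(BJ)/def2-SVP in the gas phase. The third functional yields a -68.1 kcal/mol reaction energy between the separate, relaxed molecules of the two sides, in electronic energy at ωB97M-V/def2-TZVP//B3LYP-D3(BJ)/def2-SVP in the gas phase.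

That leaves the distance of each barrier from the one on the optimisation level, taken in the same order. For the second basis set, from B3LYP-D3(BJ)/def2-SVP to B3LYP-D3(BJ)/def2-TZVP//B3LYP-D3(BJ)/def2-SVP the barrier, counted from the separated molecules, rises by 3.2 kcal/mol; both barriers are in electronic energy in the gas phase. Turning to the second functional, from B3LYP-D3(BJ)/def2-SVP to M06-2X/6-31G(d)//B3LYP-D3(BJ)/def2-SVP the barrier, counted from the separated molecules, rises by 3.6 kcal/mol; both barriers are in electronic energy in the gas phase. With its other basis set, from B3LYP-D3(BJ)/def2-SVP to M06-2X/6-311+G(d,p)//B3LYP-D3(BJ)/def2-SVP the barrier, counted from the separated molecules, rises by 3.9 kcal/mol; both barriers are in electronic energy in the gas phase. For the third functional, from B3LYP-D3(BJ)/def2-SVP to ωB97M-V/def2-TZVP//B3LYP-D3(BJ)/def2-SVP the barrier, counted from the separated molecules, rises by 6.9 kcal/mol; both barriers are in electronic energy in the gas phase.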